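Which groups sit on the reacting atoms? The reaction as drawn is `C[C:8]#[N+:5][S-:4].CO[CH:7]=[CH2:2]>>CO[C@H:7]1[C:8](C)=[N:5][S:4][CH2:2]1`. In `C[C:8]#[N+:5][S-:4]` a methyl group stands on C8, and C8 is triply bonded to N5. N5 carries a formal positive charge and a single bond to S4, and S4 carries a formal negative charge with no further neighbour. In `CO[CH:7]=[CH2:2]` a methoxy group stands on C7, one end of the C7-C2 double bond. C2 is a methylene end with no substituent.

Which atoms can join? The unit S4, N5, C8 has two ends, S4 and C8, and the alkene has two ends, C7 and C2. In the product `CO[C@H:7]1[C:8](C)=[N:5][S:4][CH2:2]1` C8-C7 is a new bond and S4-C2 is a new bond. So each end of the three-atom unit is joined to one end of the alkene, and a ring of five atoms closes: C7, C8, N5, S4, C2.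

Which pairing of the ends is drawn? Carbon meets carbon: the methyl-bearing C8 is bonded to the methoxy-bearing C7, and the two substituted carbons are neighbours in the ring. Sulfur meets the methylene end: S4 is bonded to C2. The opposite pairing of the ends is absent from this product.

What becomes of the multiple bonds? C7-C2 drops to a single bond. C8-N5 is drawn triple in the reactant and double in the product, and N5 keeps its single bond to S4. Neither N5 nor S4 carries a formal charge in the product.

What stands on each ring carbon at the end? C7 holds a hydrogen, the methoxy group, C8 and C2, four different neighbours, and it is a stereocentre. C8 keeps its methyl group and is the carbon of the carbon-nitrogen double bond. C2 carries two hydrogens and lies between C7 and S4.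

No structure was relaxed in a solvent: each number there rests on single points at the gas-phase geometries and is set against the gas phase; energies are electronic, at B3LYP-D3(BJ)/def2-SVP, the barrier counted from the complex of the two partners; 0.5 kcal/mol or less counts as about the same. In the calculation, the step has a barrier of 16.5 kcal/mol in the gas phase. For acetonitrile, the conductor-like model raises the barrier by 1.9 kcal/mol; SMD raises it by 2.1 kcal/mol. For toluene, the conductor-like model raises the barrier by 1.0 kcal/mol; SMD raises it by 1.2 kcal/mol. In the conductor-like model the barrier comes out 0.9 kcal/mol higher in acetonitrile than in toluene.

The charges are IAO charges. The labelled atoms as drawn are C2, S4, N5, C7 and C8: at them C8-C7 and S4-C2 form, C8-N5 goes from triple to double as drawn, and C7-C2 drops to a single bond. The labelled atoms bear 0.14 e less charge, whatever its sign, at the transition state than at the reactant end of the path. Of every 100 steps computed alike whose labelled atoms bear over 0.10 e less charge, signs aside, at the transition state, acetonitrile in the conductor-like model lowers the barrier in 31, leaves it about the same in 36 and raises it in 33: this step is one of the 33 with the higher barrier; in SMD acetonitrile raises this step's barrier.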